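What has to be known first is what is drawn: `c1ccc([N+:6](=[CH2:4])[O-:3])cc1.FC(F)[C:1]#[CH:2]>>FC(F)[C:1]1=[CH:2][CH2:4][N:6](c2ccccc2)[O:3]1`. The forecaster reasoned from the first look that C4 and O3 would serve as the two ends of a dipole. As drawn, from left to right, this step is a 1,3-dipolar cycloaddition of a nitrone to an alkyne. Partner A is `[CH2:4]=[N+:6]([O-:3])c1ccccc1`, which bears O3, C4 and N6, and partner B is `[CH:2]#[C:1]C(F)F`, which bears C1 and C2. The drawing settles some things at once. C4-C2 and O3-C1 are the two bonds that form, C4-N6 drops to a single bond, C2-C1 drops from a triple to a double bond, and the new ring holds five atoms: C1, C2, C4, N6 and O3. The difluoromethyl group stays on C1 and the phenyl group stays on N6.

The drawing is silent on how far each new bond has come at the saddle point, so what could be argued from the structures alone? The forecaster reasoned that the difluoromethyl group would draw electron density from the alkyne. It reasoned that C2 would carry the larger orbital coefficient. The forecaster judged C4 to be the more electrophilic end of the dipole and O3 the more nucleophilic end. The pairing of C4 with C2 should then be the dominant orbital interaction. The forecaster concluded that C4-C2 would be the more advanced bond at the saddle point, and that O3-C1 would stay noticeably longer. The oxygen would have to reach the substituted carbon C1.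

What of the height of the pass? The forecaster argued that the phenyl group would steady the nitrone and raise the barrier slightly. It reasoned that the group on the alkyne would lower the barrier through a better orbital match. An alkyne should also be a somewhat poorer partner than an alkene, because the forming ring must bend a linear unit. The forecaster weighed these three points and named a figure for the climb from the complex of the two partners. The transition state should sit roughly midway along the path, with neither new bond close to its final length.

Each of these claims can now be tested, once the energies have a stated meaning: what follows is electronic energy at ωB97M-V/def2-TZVP on geometries from B3LYP-D3(BJ)/def2-SVP in the gas phase wherever nothing else is named, with each barrier counted from the complex of the two partners. How many stages does the path have? The path has a single stage. How high is that one climb? The calculation arrives at a 12.3 kcal/mol barrier in electronic energy above the complex of the two partners at ωB97M-V/def2-TZVP//B3LYP-D3(BJ)/def2-SVP in the gas phase. The blind forecast of 15.5 kcal/mol for the barrier in electronic energy above the complex of the two partners at ωB97M-V/def2-TZVP//B3LYP-D3(BJ)/def2-SVP in the gas phase came out 3.2 kcal/mol too high. And what separates the two ends of the path? Here the answer is a reaction energy of -50.6 kcal/mol in electronic energy between the minima at the two ends of the path at ωB97M-V/def2-TZVP//B3LYP-D3(BJ)/def2-SVP in the gas phase.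

Next come the distances, one bond at a time. For the carbon-carbon contact, the optimised saddle point has a C4-C2 distance of 2.21 Å at the transition state. The forecast of 2.15 Å for C4-C2 came out 0.06 Å too short, which counts as a hit. For the contact at oxygen, the same structure has an O3-C1 distance of 2.17 Å. The forecast of 2.35 Å for O3-C1 came out 0.18 Å too long. A distance needs a yardstick, and the finished ring supplies it with a C4-C2 distance of 1.51 Å at the product end of the path and an O3-C1 distance of 1.37 Å.

The remaining questions concern bonding and charge, and the terms need fixing: charges are IAO charges and bond orders are Wiberg bond orders in the IAO basis, at B3LYP-D3(BJ)/def2-SVP. Has charge passed between the molecules on the way up? Partner A has given up 0.05 e of charge at the transition state, and partner B has taken up 0.05 e of charge at the transition state. What do the new bonds amount to at that point? The saddle point has C4-C2 with a bond order of 0.33 at the transition state and O3-C1 with a bond order of 0.26. Among the bonds already present, the same structure has C4-N6 with a bond order of 1.39, C2-C1 with a bond order of 2.53 and N6-O3 with a bond order of 1.24. How far is that on the scale from one end of the path to the other? C4-C2 stands at 32% of its change in bond order, and O3-C1 stands at 24% of its change in bond order. The two forming bonds have made 28% of their change in bond order on average. As to the place of the saddle point on the path, the blind forecast that the transition state would be central does not hold: the saddle point is early.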